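In `O=C1CC[N+:6](=[CH2:8])[N-:1]1.Fc1ccc([C:5]#[CH:3])cc1>>O=C1CC[N:6]2[CH2:8][C:5](c3ccc(F)cc3)=[CH:3][N:1]12`, the bonds to be made are C8-C5 and N1-C3, and the drawing breaks no bond outright. The step drawn here, read from left to right, is a 1,3-dipolar cycloaddition of an azomethine imine to an alkyne. The azomethine imine `O=C1CC[N+:6](=[CH2:8])[N-:1]1` is a five-membered ring of two adjacent nitrogens, a carbonyl carbon and two methylene carbons. N1 carries the formal negative charge and is bonded to N6 and to the carbonyl carbon. N6 carries the formal positive charge, is bonded to a ring methylene carbon, and holds C8 outside the ring through a double bond. C8 is a methylene end with two hydrogens and no substituent. The alkyne `Fc1ccc([C:5]#[CH:3])cc1` is a terminal one: C3 bears one hydrogen, and C5 bears a phenyl ring with fluorine at the para position. On the azomethine imine the two atoms that take up new bonds are C8 and N1, with N6 between them. C8 bonds to the aryl-bearing C5, and N1 bonds to the hydrogen-bearing C3. C8-N6 drops to a single bond, and C5-C3 drops to a double bond. In the product `O=C1CC[N:6]2[CH2:8][C:5](c3ccc(F)cc3)=[CH:3][N:1]12` the formal charges are gone, and a new five-membered ring of N1, N6, C8, C5 and C3 shares the nitrogen-nitrogen bond with the original ring. C8 is now a ring methylene carbon, and the new carbon-carbon double bond carries the aryl group at C5 and a hydrogen at C3. Geometries from B3LYP-D3(BJ)/def2-SVP; on them electronic energies in the gas phase, barriers from the separated molecules. 7.2 kcal/mol at B3LYP-D3(BJ)/def2-SVP, 11.4 kcal/mol at B3LYP-D3(BJ)/def2-TZVP: this step's barrier moves by +4.2 kcal/mol between the two. Computed alike, 392 steps of its class show a median move of +4.2 kcal/mol; eight of ten of those steps lie between +3.2 kcal/mol and +5.2 kcal/mol: this step lies inside that span. For a next step of this class computed alike, add the class's median to its barrier at B3LYP-D3(BJ)/def2-SVP and allow 1.0 kcal/mol either way for the barrier at B3LYP-D3(BJ)/def2-TZVP: no fewer than eight of ten counted steps lay within the allowance. Taken as it is, this step's barrier at B3LYP-D3(BJ)/def2-SVP misses the one at B3LYP-D3(BJ)/def2-TZVP by 4.2 kcal/mol; counting the median in, the sum is 11.4 kcal/mol, the distance 0.0 kcal/mol: within the allowance. This step is one of the 392 steps counted.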